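Question: how high is the barrier, and what does the transition state look like, when `CC(=O)[C:9]#[N+:4][O-:7]` and `[CH:3]#[C:5]COC` combine to `COCc1cc(C(C)=O)no1`?

The forecaster could see the drawn structures, the list of bonds that change, and the level and medium asked for. It could see no energy, no distance and no bond order from the calculation. To fix the names, partner A is `CC(=O)[C:9]#[N+:4][O-:7]`, which bears N4, O7 and C9, and partner B is `[CH:3]#[C:5]COC`, which bears C3 and C5. As drawn, C9-C3 forms and O7-C5 forms, and with N4 between C9 and O7 these atoms close a ring of five. C9 carries the acetyl group, C5 carries the methoxymethyl group, and C3 is the terminal carbon of the alkyne.

The forecaster reasoned that both new bonds would form in one transition state. It thought the acetyl group would pull down the frontier orbitals of the dipole, so that the empty orbital of the dipole should pair with the filled orbital of the alkyne. The forecaster judged that the methoxymethyl group would do little to the alkyne either way. For the barrier, the forecaster argued that both reactants would have to bend away from their linear shapes, that the acetyl group should keep the electronic cost in check, and that bringing two free molecules into one should add an entropy penalty on top. For the geometry, the forecaster expected the carbon-carbon contact to be the tighter of the two, since it thought the orbital coefficients would be largest there, and it expected the carbon-oxygen contact to be the longer one. The forecaster also reasoned that a reaction releasing so much free energy should pass its saddle point while both forming bonds would still be long.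

Now the calculation, beginning with the geometry. The optimised saddle point, whose reacting atoms form a ring of five atoms, has a C9-C3 distance of 2.16 Å at the transition state. On this distance, the forecast of 2.20 Å for C9-C3 is 0.04 Å longer than the calculated value and counts as a hit. For the second contact the same structure shows an O7-C5 distance of 2.63 Å. The forecast of 2.45 Å for O7-C5 is 0.18 Å shorter than the calculated value. The motion across the saddle point belongs to a single imaginary frequency of 377i cm-1, and of the stretching of the two forming bonds in the imaginary mode, C9-C3 makes up 79%.

The next question is how far the bonding has changed at that point. A convention comes in here: by bond order is meant the Wiberg bond order in the IAO basis, by charge the IAO charge, at B3LYP-D3(BJ)/def2-SVP. The computed values include a bond order of 0.25 for C9-C3 at the transition state and a bond order of 0.13 for O7-C5. Within the alkyne the calculation finds a bond order of 2.64 for C3-C5. As a measure of progress, on average the two forming bonds stand at 16% of their change in bond order. Regarding the position of the saddle point along the path, the blind forecast that the transition state would be early holds: this is an early transition state.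

The energies remain. Their convention is this: the level is ωB97M-V/def2-TZVP//B3LYP-D3(BJ)/def2-SVP in the gas phase and the energies are given in free energy (harmonic, 1 atm), unless something else is named; a barrier is counted from the separated molecules. Across the whole reaction the calculation yields a -71.3 kcal/mol reaction energy in free energy (harmonic, 1 atm) between the separate, relaxed molecules of the two sides at ωB97M-V/def2-TZVP//B3LYP-D3(BJ)/def2-SVP in the gas phase. The climb to the saddle point comes out as a 21.4 kcal/mol barrier in free energy (harmonic, 1 atm) above the separated molecules at ωB97M-V/def2-TZVP//B3LYP-D3(BJ)/def2-SVP in the gas phase. Against that value, the blind forecast of 23.0 kcal/mol for the barrier in free energy (harmonic, 1 atm) above the separated molecules at ωB97M-V/def2-TZVP//B3LYP-D3(BJ)/def2-SVP in the gas phase lies 1.6 kcal/mol over the calculated value and counts as a hit.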